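Here is the drawing: `CCC[CH2:7][OH:3].C[N:8]=[CH2:9]>>CCC[CH:7]=[O:3].C[NH:8][CH3:9]`. The forecaster's opening thought was that two hydrogens would cross from one molecule to the other. It reasoned that H3 would travel as a proton from O3 to N8. It also reasoned that H7 would travel as a hydride from C7 to C9.

As drawn, from left to right, this step is an uncatalysed transfer of two hydrogens from an alcohol to an imine. Partner A is `CCC[CH2:7][OH:3]`, which bears O3, H3, H7 and C7, and partner B is `[CH2:9]=[N:8]C`, which bears N8 and C9.

I read the drawing for myself. C7 bears O3, H7 and the propyl chain. O3 bears H3. N8 bears a methyl group and is double bonded to C9. Now I count the changes. H7-C9 and H3-N8 form. H7-C7 and O3-H3 break. So C7-O3 rises to a double bond, and C9-N8 drops to a single bond.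

Back to the forecaster, and the height of the climb. The forecaster reasoned that the hydride would have to leave a carbon with no strong activation. It thought the propyl group on C7 would give the developing carbonyl only modest help. It thought the methyl group on N8 would add a little basicity and help the proton half. The forecaster concluded that the gas-phase climb would be hard all the same.

Then the geometry. The forecaster expected the transfer between the two electronegative atoms to be the more advanced one. It reasoned that H3-N8 should already be fairly short at the saddle point. It expected H7-C7 to be clearly stretched there. The forecaster reasoned that both hydrogens would stand near the midpoint of their travel. It concluded that the transition state would be central.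

Now I go through the calculation, one question at a time. I start with the orbitals. The gap from the HOMO of partner A to the LUMO of partner B at B3LYP-D3(BJ)/def2-SVP, 7.0 eV, is smaller than the gap from the HOMO of partner B to the LUMO of partner A at B3LYP-D3(BJ)/def2-SVP, 8.3 eV.

How many stages does the path have? The path runs in one stage.

Energies next. The level is ωB97X-D/def2-SVP//B3LYP-D3(BJ)/def2-SVP in the gas phase, the energies are given in electronic energy and a barrier is counted from the separated molecules, unless something else is named. The overall balance of the step is a reaction energy of -11.0 kcal/mol in electronic energy between the separate, relaxed molecules of the two sides at ωB97X-D/def2-SVP//B3LYP-D3(BJ)/def2-SVP in the gas phase.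

Now the climb. One set of structures, the saddle point and the minima on both sides as optimised at B3LYP-D3(BJ)/def2-SVP, gives a barrier in electronic energy above the separated molecules in the gas phase of 18.2 kcal/mol at B3LYP-D3(BJ)/def2-SVP, 16.4 kcal/mol at PBE0-D3(BJ)/def2-SVP, 20.3 kcal/mol at PBE0-D3(BJ)/def2-TZVP, 26.0 kcal/mol at ωB97X-D/6-311+G(d,p) and 22.2 kcal/mol at ωB97X-D/def2-SVP. The blind forecast of 33.0 kcal/mol for the barrier in electronic energy above the separated molecules at ωB97X-D/def2-SVP//B3LYP-D3(BJ)/def2-SVP in the gas phase proved 10.8 kcal/mol too high.

I move to the saddle point and take the nitrogen end of the proton's path. The optimised structure has H3-N8 measuring 1.17 Å at the transition state, and the path ends with H3-N8 measuring 1.02 Å at the product end of the path. The blind forecast of 1.20 Å for H3-N8 at the transition state proved 0.03 Å too long, which counts as a hit.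

The oxygen end is my next stop. The path opens with O3-H3 measuring 0.98 Å at the reactant end of the path and reaches O3-H3 measuring 1.32 Å at the transition state.

Now the hydride's path, starting from its old carbon. In the calculation I find H7-C7 measuring 1.11 Å at the reactant end of the path, then H7-C7 measuring 1.28 Å at the transition state. The forecast of 1.32 Å for H7-C7 proved 0.04 Å too long, which counts as a hit.

On the receiving carbon I note H7-C9 measuring 1.52 Å, then H7-C9 measuring 1.12 Å at the product end of the path.

That settles the lengths. I turn to charges and bond orders. Charges are IAO charges and bond orders are Wiberg bond orders in the IAO basis, at B3LYP-D3(BJ)/def2-SVP.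

I pair each atom with its own starting value. N8 carries -0.22 e on N8 at the reactant end of the path, then -0.28 e on N8 at the transition state. C7 carries -0.01 e on C7 at the reactant end of the path, then 0.09 e on C7 at the transition state.

Now the bonds to hydrogen at the saddle point. The bond order of H3-N8 at the transition state, 0.57, is larger than that of H7-C9, 0.34. The bond order of O3-H3 at the transition state, 0.32, is smaller than that of H7-C7, 0.59.

The two bonds between heavy atoms stand at a bond order of 1.28 for C7-O3 at the transition state and a bond order of 1.46 for C9-N8.

How far has each changing bond come? H3-N8 has covered 60% of the way to its product bond order, and O3-H3 has covered 61% of the way to its product bond order. H7-C7 has covered 38% of the way to its product bond order, and H7-C9 has covered 36% of the way to its product bond order. The four forming and breaking bonds have made 49% of their change in bond order on average.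

The blind forecast that the transition state would be central holds: the saddle point is central.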